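Start with the drawing: `C[Si](C)(C)C[C@@H:5]1[C:2](=O)[CH:7]=[C:6]1Cl>>C[Si](C)(C)C/[CH:5]=[C:6](/Cl)[CH:7]=[C:2]=O`. On the left the ring holds four carbons. C2 carries the carbonyl oxygen. C5, its neighbour in the ring, carries a hydrogen and the trimethylsilylmethyl group. C6 carries the chlorine, and C7 carries a hydrogen. The chlorine therefore stands on a ring neighbour of C5, and the silicon-bearing group stands directly on one end of the bond that has to go.

Now compare the two sides. C2-C5 breaks, and the drawing marks no bond as forming. C2-C7 rises to a double bond, C6-C5 rises to a double bond, and C7-C6 drops to a single bond. On the right the ring is gone, and an open chain runs through C5, C6 and C7 to C2 and its oxygen.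

As drawn, from left to right, this step is an electrocyclic ring opening of a cyclobutenone to a vinylketene.

A drawing gives neither distances nor energies, and each of these has to be asked for. Is there a saddle point for this change at all? How long is the breaking bond there? Have the neighbouring bonds moved with it? Does charge gather at either end of the breaking bond? How high is the climb, and where does the step end?

The optimised saddle point has a single imaginary frequency of 534i cm-1. For the ring bond, the path starts with C2-C5 measuring 1.57 Å at the reactant end of the path and then has C2-C5 measuring 2.13 Å at the transition state.

A length leaves the electrons unaddressed, and the next measure needs a convention: the charges are IAO charges and the bond orders are of Wiberg's kind, in the IAO basis, at B3LYP-D3(BJ)/def2-SVP. How much of the ring bond remains at this point? The calculation has a C2-C5 bond order of 0.40 at the transition state, and C2-C5 has covered 59% of the way to its product bond order. What of the bonds that the drawing changes around the ring? Here the saddle point has a C2-C7 bond order of 1.33, a C6-C5 bond order of 1.31 and a C7-C6 bond order of 1.38.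

Next, the two ends of the breaking bond. For C2 the calculation has a charge of 0.38 e on C2 at the reactant end of the path, then a charge of 0.40 e on C2 at the transition state. For C5 it has a charge of -0.14 e on C5 at the reactant end of the path, then a charge of -0.20 e on C5 at the transition state.

Where between the two ends of the path does the saddle point lie? Here, the saddle point is central. Does the path divide into separate parts? In this calculation, along the path the bonds change in one stage.

Only the energies remain, and they need their terms: the level is PBE0-D3(BJ)/def2-TZVP//B3LYP-D3(BJ)/def2-SVP in the gas phase and the energies are given in free energy (low modes after Grimme, 1 M), unless something else is named; a barrier is counted from the reactant at its lowest located minimum. How high is the climb? The step costs a barrier of 26.1 kcal/mol in free energy (low modes after Grimme, 1 M) above the reactant at its lowest located minimum at PBE0-D3(BJ)/def2-TZVP//B3LYP-D3(BJ)/def2-SVP in the gas phase. Where does it end? It ends with a reaction energy of -1.7 kcal/mol in free energy (low modes after Grimme, 1 M) between the reactant and the product, each at its lowest located minimum at PBE0-D3(BJ)/def2-TZVP//B3LYP-D3(BJ)/def2-SVP in the gas phase.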